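Two new bonds have to be made in `COC(=O)[CH:5]=[N+:7]=[N-:6].Brc1ccc(C[C:2]#[CH:9])cc1>>COC(=O)[C@@H:5]1[N:7]=[N:6][CH:9]=[C:2]1Cc1ccc(Br)cc1`: C5-C2 and N6-C9. C5-N7 drops to a single bond, and C2-C9, a triple bond in the alkyne as drawn, is a double bond in the product. The ring of the product holds five atoms, C5, N7, N6, C9 and C2, with the ester group on C5 and, on C2, a methylene link to the bromine-bearing benzene ring. As drawn, from left to right, this step is a 1,3-dipolar cycloaddition of a diazo compound to an alkyne.

At the saddle point the reacting atoms form a ring of five atoms. That saddle point and the minima on both sides were optimised at B3LYP-D3(BJ)/def2-SVP in the gas phase, and every other level is a single point on those geometries. What does going from the level of the optimisation to each of the others do to the barrier? How high does the barrier stand at each level? And what is the reaction energy at each? One convention comes ahead of any energy: unless the sentence names something else, read every energy as electronic energy at B3LYP-D3(BJ)/def2-SVP in the gas phase and every barrier as measured from the separated molecules.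

Take the four other levels one at a time, one functional after another and, within a functional, one basis set after another. For the first of them, in electronic energy in the gas phase, the change from B3LYP-D3(BJ)/def2-SVP to B3LYP/6-31G(d)//B3LYP-D3(BJ)/def2-SVP raises the barrier, counted from the separated molecules, by 9.8 kcal/mol. For the second, in electronic energy in the gas phase, the change from B3LYP-D3(BJ)/def2-SVP to ωB97X-D/def2-SVP//B3LYP-D3(BJ)/def2-SVP raises the barrier, counted from the separated molecules, by 3.3 kcal/mol. The third shares its functional with the second and carries another basis set: in electronic energy in the gas phase, the change from B3LYP-D3(BJ)/def2-SVP to ωB97X-D/def2-TZVP//B3LYP-D3(BJ)/def2-SVP raises the barrier, counted from the separated molecules, by 7.4 kcal/mol. The fourth has a functional of its own, and in electronic energy in the gas phase, the change from B3LYP-D3(BJ)/def2-SVP to M06-2X/def2-TZVP//B3LYP-D3(BJ)/def2-SVP raises the barrier, counted from the separated molecules, by 7.3 kcal/mol.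

Now the barriers themselves, in the same order. Where the optimisation was carried out, the calculation has a barrier of 12.7 kcal/mol at B3LYP-D3(BJ)/def2-SVP in the gas phase, in electronic energy, above the separated molecules. The first single point gives a barrier of 22.5 kcal/mol at B3LYP/6-31G(d)//B3LYP-D3(BJ)/def2-SVP in the gas phase, in electronic energy, above the separated molecules. Then comes a barrier of 16.0 kcal/mol at ωB97X-D/def2-SVP//B3LYP-D3(BJ)/def2-SVP in the gas phase, in electronic energy, above the separated molecules. The third single point has a barrier of 20.1 kcal/mol at ωB97X-D/def2-TZVP//B3LYP-D3(BJ)/def2-SVP in the gas phase, in electronic energy, above the separated molecules. The fourth closes the row with a barrier of 20.0 kcal/mol at M06-2X/def2-TZVP//B3LYP-D3(BJ)/def2-SVP in the gas phase, in electronic energy, above the separated molecules.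

Now the reaction energies, level by level in that order. The computed row opens with a reaction energy of -49.2 kcal/mol at B3LYP-D3(BJ)/def2-SVP in the gas phase, in electronic energy, between the separate, relaxed molecules of the two sides. Next stands a reaction energy of -41.8 kcal/mol at B3LYP/6-31G(d)//B3LYP-D3(BJ)/def2-SVP in the gas phase, in electronic energy, between the separate, relaxed molecules of the two sides. The second single point has a reaction energy of -55.1 kcal/mol at ωB97X-D/def2-SVP//B3LYP-D3(BJ)/def2-SVP in the gas phase, in electronic energy, between the separate, relaxed molecules of the two sides. The third has a reaction energy of -48.7 kcal/mol at ωB97X-D/def2-TZVP//B3LYP-D3(BJ)/def2-SVP in the gas phase, in electronic energy, between the separate, relaxed molecules of the two sides. The row ends with a reaction energy of -44.2 kcal/mol at M06-2X/def2-TZVP//B3LYP-D3(BJ)/def2-SVP in the gas phase, in electronic energy, between the separate, relaxed molecules of the two sides.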